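I look at the drawing first: `C[C:6]#[N+:8][N-:7][C:4](c1cc(F)cc(F)c1)=[C:5](C)[CH3:3]>>C/[CH:6]=[N:8]/[N:7]=[C:4](/c1cc(F)cc(F)c1)[C:5](C)=[CH2:3]`. C6 is the nitrile carbon. It carries a methyl group and is triple-bonded to N8. N8 bears the formal positive charge and is joined to N7, which bears the formal negative charge. N7 is joined to C4. C4 carries a difluorophenyl ring and a double bond to C5. C5 carries two methyl groups, and one of them is C3, which holds H3.

As drawn, from left to right, this step is a [1,6] shift of hydrogen from a methyl group, cis to the dipole on the far carbon of the vinyl group, to the nitrile carbon of an N-vinyl nitrile imine, giving an azine. This shift is one of two rival steps of this nitrile imine, and this calculation does not show it to beat the other, ring closure to a 4H-pyrazole.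

What has to change? H3-C3 breaks. H3-C6 forms. C3-C5 rises to a double bond. C4-N7 rises to a double bond. C5-C4 drops to a single bond. N8-C6 goes from triple to double. H3 has to travel from C3 to C6, and the chain between them runs through C5, C4, N7 and N8.

I keep these questions open. How long are the two bonds to H3 at the saddle point? How far has each come? What charge does H3 carry on the way? How high is the climb, and where does the step end?

I take the saddle point now. The optimised structure has a single imaginary frequency of 1231i cm-1. Its geometry gives 1.41 Å for H3-C6 and 1.32 Å for H3-C3 at the transition state.

Next I need the progress of each bond. Charges are IAO charges and bond orders are Wiberg bond orders in the IAO basis, at B3LYP-D3(BJ)/def2-SVP. H3-C6 stands at 43% of its change in bond order at the transition state, and H3-C3 stands at 45% of its change in bond order. H3-C3 and H3-C6 are about equally far along at the transition state.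

What of the frame between the two carbons? I read a bond order of 1.28 for C3-C5 at the transition state, a bond order of 1.28 for C4-N7 and a bond order of 1.41 for C5-C4. Then the nitrogen end: I read a bond order of 1.98 for N8-C6 and a bond order of 1.37 for N8-N7.

Where does this point lie between reactant and product? The transition state is central, and the path runs in one stage.

Now the charge on the moving atom. I find H3 with a charge of 0.13 e at the reactant end of the path and H3 with a charge of 0.12 e at the transition state. I check the carbon it leaves and find C3 with a charge of -0.39 e at the reactant end of the path and C3 with a charge of -0.35 e at the transition state. I check the carbon it reaches and find C6 with a charge of -0.01 e at the reactant end of the path and C6 with a charge of 0.02 e at the transition state.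

Now the energy. The level is ωB97X-D/def2-TZVP//B3LYP-D3(BJ)/def2-SVP in the gas phase, the energies are given in free energy (harmonic, 1 atm) and a barrier is counted from the minimum at the reactant end of the path, unless something else is named. The climb comes out as a barrier of 20.2 kcal/mol at ωB97X-D/def2-TZVP//B3LYP-D3(BJ)/def2-SVP in the gas phase, in free energy (harmonic, 1 atm), above the minimum at the reactant end of the path. The step ends with a reaction energy of -26.9 kcal/mol at ωB97X-D/def2-TZVP//B3LYP-D3(BJ)/def2-SVP in the gas phase, in free energy (harmonic, 1 atm), between the minima at the two ends of the path.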